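`FC(F)(F)[C:8]([CH:5]=[CH2:7])=[CH2:6].O=C[C:9](Cl)=[CH2:4]`

How much of the barrier to this ring closure can a single group on C8 move? Let us draw the trifluoromethyl member on the board: `FC(F)(F)[C:8]([CH:5]=[CH2:7])=[CH2:6].O=C[C:9](Cl)=[CH2:4]>>O=C[C@:9]1(Cl)[CH2:7][CH:5]=[C:8](C(F)(F)F)[CH2:6][CH2:4]1`. The diene `C=CC(=C)C(F)(F)F` meets `[CH2:4]=[C:9](Cl)C=O`, and that second reactant stays the same in all eight members, with a chlorine and an aldehyde group on C9.

The bond changes are shared by all eight. Two bonds form, C7-C9 and C6-C4, and nothing breaks. The reacting atoms make a ring of six atoms at the transition state. C5-C8 rises to a double bond, while C7-C5, C8-C6 and C9-C4 each drop to a single bond.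

What differs sits on C8 alone. C8 is bonded to C5 and C6, it is an inner carbon of the diene, and it carries the varied group into the product, on the new ring double bond. C8 lies one bond from C6 and two bonds from C7.

We can sort the eight by what we draw. The chloro, fluoro and bromo members, `[CH2:7]=[CH:5][C:8](=[CH2:6])Cl`, `[CH2:7]=[CH:5][C:8](=[CH2:6])F` and `[CH2:7]=[CH:5][C:8](=[CH2:6])Br`, put a halogen on C8. The methyl, ethyl and cyclopropyl members, `C=CC(=C)C`, `C=CC(=C)CC` and `C=CC(=C)C1CC1`, put a group of carbon and hydrogen there. That leaves a pair: the trifluoromethyl member attaches through a carbon with three fluorines, and the methylsulfonyl member, `C=CC(=C)S(C)(=O)=O`, attaches through a sulfur with two oxygens and a methyl group.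

Now the energies, and one convention for all of them: unless something else is named, an energy here is an electronic energy at ωB97M-V/def2-TZVP on geometries from B3LYP-D3(BJ)/def2-SVP in the gas phase, and a barrier is counted from the separated molecules. Over the eight groups on C8 the calculation finds a range of 3.8 kcal/mol between the lowest and the highest value of the barrier in electronic energy above the separated molecules at ωB97M-V/def2-TZVP//B3LYP-D3(BJ)/def2-SVP in the gas phase in the series.

Where do the members stand inside that span? The trifluoromethyl and methyl groups both attach through carbon, and the barrier in electronic energy above the separated molecules at ωB97M-V/def2-TZVP//B3LYP-D3(BJ)/def2-SVP in the gas phase for the trifluoromethyl member, 15.2 kcal/mol, and that for the methyl member, 14.6 kcal/mol, are about the same. Among the halogens, the barrier in electronic energy above the separated molecules at ωB97M-V/def2-TZVP//B3LYP-D3(BJ)/def2-SVP in the gas phase for the chloro member, 15.5 kcal/mol, and that for the fluoro member, 16.2 kcal/mol, are about the same. We set the bromo and ethyl members side by side next, and the barrier in electronic energy above the separated molecules at ωB97M-V/def2-TZVP//B3LYP-D3(BJ)/def2-SVP in the gas phase for the ethyl member, 14.1 kcal/mol, is lower than that for the bromo member, 15.5 kcal/mol. Two members remain, and the lowest barriers in electronic energy above the separated molecules at ωB97M-V/def2-TZVP//B3LYP-D3(BJ)/def2-SVP in the gas phase in the series are about the same: 12.4 kcal/mol for the cyclopropyl member and 12.9 kcal/mol for the methylsulfonyl member.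

Which other quantity moves from member to member along with the barrier? We begin with the reaction energy, for four members. Among the halogens we take a reaction energy of -48.5 kcal/mol in electronic energy between the separate, relaxed molecules of the two sides at ωB97M-V/def2-TZVP//B3LYP-D3(BJ)/def2-SVP in the gas phase for the fluoro member. Among the carbon-and-hydrogen groups we take a reaction energy of -49.7 kcal/mol in electronic energy between the separate, relaxed molecules of the two sides at ωB97M-V/def2-TZVP//B3LYP-D3(BJ)/def2-SVP in the gas phase for the cyclopropyl member. Our pair starts with a reaction energy of -51.8 kcal/mol in electronic energy between the separate, relaxed molecules of the two sides at ωB97M-V/def2-TZVP//B3LYP-D3(BJ)/def2-SVP in the gas phase for the trifluoromethyl member. Beside it stands a reaction energy of -52.6 kcal/mol in electronic energy between the separate, relaxed molecules of the two sides at ωB97M-V/def2-TZVP//B3LYP-D3(BJ)/def2-SVP in the gas phase for the methylsulfonyl member.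

Now we turn to the transition state itself, and for what comes next, the bond orders are of Wiberg's kind, in the IAO basis and the charges are IAO charges, at B3LYP-D3(BJ)/def2-SVP. How far along is the step there? The transition state is early in all eight members. Counting by bond order, the two forming bonds have made 31% of their change in bond order on average at the transition state of the cyclopropyl member, while the two forming bonds have made 33% of their change in bond order on average at the transition state of the methylsulfonyl member.

Which of the two new bonds has come further? At the transition state of the cyclopropyl member, C6-C4 is further along than C7-C9, and C6-C4 is further along than C7-C9 at the transition state of the methylsulfonyl member.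

How evenly do the two bonds change? Among the halogens the calculation finds a synchronicity of 0.48 at the transition state of the chloro member, a synchronicity of 0.50 at the transition state of the fluoro member and a synchronicity of 0.50 at the transition state of the bromo member. The carbon-and-hydrogen groups come with a synchronicity of 0.46 at the transition state of the methyl member, a synchronicity of 0.51 at the transition state of the ethyl member and a synchronicity of 0.44 at the transition state of the cyclopropyl member. For our pair we have a synchronicity of 0.56 at the transition state of the trifluoromethyl member and a synchronicity of 0.52 at the transition state of the methylsulfonyl member.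

Our final quantity is the charge on C6, the diene carbon bonded to C8. The halogen members show C6 with a charge of -0.26 e at the transition state of the chloro member, C6 with a charge of -0.29 e at the transition state of the fluoro member and C6 with a charge of -0.25 e at the transition state of the bromo member. The remaining pair shows C6 with a charge of -0.23 e at the transition state of the trifluoromethyl member and C6 with a charge of -0.23 e at the transition state of the methylsulfonyl member.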